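Start with methyl azide `C[N:8]=[N+:6]=[N-:7]` and the alkyne `[CH:2]#[C:1]CC(F)F`. The alkyne carries a difluoroethyl group on C1, the inner carbon of the triple bond, and C2 at the end bears a hydrogen. The azide chain runs N8, N6, N7, and the methyl group sits on N8. In the second member that methyl group is swapped for pentafluorophenyl, giving `[N-]=[N+]=Nc1c(F)c(F)c(F)c(F)c1F`, and nothing else is touched. Drawn with labels, the methyl reaction is `C[N:8]=[N+:6]=[N-:7].FC(F)C[C:1]#[CH:2]>>C[n:8]1[n:6][n:7][c:1](CC(F)F)[cH:2]1`. Two bonds form, N8-C2 and N7-C1, and they close a ring of five atoms. The varied group stands directly on N8, an atom that gains a bond.

From the structures alone, the azide should matter mainly as the partner that accepts electrons from the alkyne. The forecaster thought the difluoroethyl group would make the alkyne a poorer donor. The forecaster reasoned that a methyl group would leave an ordinary azide with a relatively high-lying accepting orbital. It reasoned that pentafluorophenyl would pull on the azide and lower that orbital, and it expected a stronger interaction as N7 starts bonding to C1. The forecaster expected the pentafluorophenyl azide to reach its transition state more easily than methyl azide, by a gap that it put a figure on.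

What follows is electronic energy at ωB97M-V/def2-TZVP on geometries from B3LYP-D3(BJ)/def2-SVP in the gas phase, with each barrier counted from the separated molecules, wherever nothing else is named. On the order of the two barriers, the blind forecast that the pentafluorophenyl member would have the lower barrier holds: the barrier in electronic energy above the separated molecules at ωB97M-V/def2-TZVP//B3LYP-D3(BJ)/def2-SVP in the gas phase for the methyl member, 19.2 kcal/mol, is higher than that for the pentafluorophenyl member, 17.9 kcal/mol. The blind forecast of 2.5 kcal/mol for the gap by which the pentafluorophenyl member would lie below the other, both barriers taken in electronic energy above the separated molecules at ωB97M-V/def2-TZVP//B3LYP-D3(BJ)/def2-SVP in the gas phase, came out 1.2 kcal/mol too large, which counts as a hit. Between the two members, the barrier in electronic energy above the separated molecules at ωB97M-V/def2-TZVP//B3LYP-D3(BJ)/def2-SVP in the gas phase of the pentafluorophenyl member lies 1.3 kcal/mol below that of the methyl member. For comparison, the barrier in electronic energy above the separated molecules at B3LYP-D3(BJ)/def2-SVP in the gas phase for the pentafluorophenyl member, 11.5 kcal/mol, is lower than that for the methyl member, 13.3 kcal/mol.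

Now the transition states. The varied group sits on N8. The next bond to ask about is N8-C2. N8-C2 at the transition state of the pentafluorophenyl member, 2.21 Å, is longer than that bond at the transition state of the methyl member, 2.17 Å. The other new bond, N7-C1, lies at the far end of the azide chain. N7-C1 at the transition state of the methyl member, 2.21 Å, is longer than that bond at the transition state of the pentafluorophenyl member, 2.14 Å. Each structure can then be read on its own: N8-C2 at the transition state of the methyl member, 2.17 Å, is shorter than N7-C1, 2.21 Å, while N7-C1 at the transition state of the pentafluorophenyl member, 2.14 Å, is shorter than N8-C2, 2.21 Å.

How far have the bonds come? By bond order is meant the Wiberg bond order in the IAO basis, at B3LYP-D3(BJ)/def2-SVP. At the transition state of the methyl member, N8-C2 and N7-C1 are about equally far along, and at the transition state of the pentafluorophenyl member, N7-C1 and N8-C2 are about equally far along. The transition state is early in both members, and the two members are about the same in the mean share of their change in bond order that the two forming bonds have made and the synchronicity, all at the transition state.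

Both paths end at a triazole, `Cn1cc(CC(F)F)nn1` for the methyl member and `Fc1c(F)c(F)c(-n2cc(CC(F)F)nn2)c(F)c1F` for the pentafluorophenyl member. At the end of the step, the reaction energy in electronic energy between the separate, relaxed molecules of the two sides at ωB97M-V/def2-TZVP//B3LYP-D3(BJ)/def2-SVP in the gas phase for the pentafluorophenyl member, -72.0 kcal/mol, is higher than that for the methyl member, -77.2 kcal/mol.

Does the N7-C1 distance at the transition state go along with the barrier?

In this pair the lower barrier in electronic energy above the separated molecules at ωB97M-V/def2-TZVP//B3LYP-D3(BJ)/def2-SVP in the gas phase goes with the shorter N7-C1 distance at the transition state.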